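`C[CH:5]1[C:8](=O)[C:1](N)=[C:2]1O`

The bond to be broken in this step is C5-C8: `C[CH:5]1[C:8](=O)[C:1](N)=[C:2]1O>>C/[CH:5]=[C:2](\O)[C:1](N)=[C:8]=O`. By its class are meant the steps of two public data sets, computed anew, that share its pattern of bonds formed, broken and changed in order between the same elements. The other three bonds that change join atoms already bonded in the reactant. The reactant is a cyclobutenone, a four-membered carbon ring of C5, C8, C1 and C2. C8 is the carbonyl carbon of the ketone, bonded within the ring to C5 and C1. C1 and C2 are the two ends of the ring's one carbon-carbon double bond; C1 bears an amino group and C2 a hydroxyl group, and each end of that double bond thus carries a heteroatom. C5 is the saturated ring carbon: it bears a methyl group and a hydrogen, and it is bonded to C2 and C8. The step is a rearrangement of one molecule. No atom enters or leaves, and no hydrogen moves between atoms. The amino, hydroxyl and methyl groups stay on C1, C2 and C5, and the carbonyl oxygen stays on C8. C5-C8 breaks and the ring opens. C2-C1 drops to a single bond. C5-C2 rises to a double bond, and as drawn the methyl group on C5 and the hydroxyl group on C2 stand on the same side of it. C8-C1 rises to a double bond, which with the carbon-oxygen double bond at C8 makes a ketene: the product is an open-chain vinylketene with the amino group on C1. Electronic energies in the gas phase, barriers from the minimum at the reactant end of the path; both levels on geometries from B3LYP-D3(BJ)/def2-SVP. This step's barrier is 29.0 kcal/mol at M06-2X/def2-TZVP and 29.4 kcal/mol at ωB97M-V/def2-TZVP: it moves by +0.4 kcal/mol. The 40 steps of its class computed alike show +0.7 kcal/mol in the median for that change, eight of ten between 0.0 kcal/mol and +1.0 kcal/mol: this step lies inside that span. Add the class's median to a barrier at M06-2X/def2-TZVP: in eight of ten or more of these steps the sum lay within 0.7 kcal/mol of the barrier at ωB97M-V/def2-TZVP; on a next step of the class allow for as much. This step's own sum, 29.7 kcal/mol, misses its barrier at ωB97M-V/def2-TZVP by 0.3 kcal/mol: within the allowance; taken as it is, the barrier at M06-2X/def2-TZVP misses that at ωB97M-V/def2-TZVP by 0.4 kcal/mol; this step is one of the 40 steps counted.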